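The forecaster had the drawn structures of the two reactants and of the product, the list of bonds that change, and the level and the medium of the calculation. It had no energy, no length and no bond order. Everything it said had to come from the drawing.

What does the drawing show? The whole step is `CC(=O)[C:5]#[N+:2][O-:7].CC(=O)N[CH:1]=[CH2:8]>>CC(=O)N[C@@H:1]1[O:7][N:2]=[C:5](C(C)=O)[CH2:8]1`. To name the two molecules: partner A is `CC(=O)[C:5]#[N+:2][O-:7]`, which bears N2, C5 and O7, and partner B is `[CH2:8]=[CH:1]NC(C)=O`, which bears C1 and C8. In partner A an acetyl group sits on C5, and N2 and O7 carry the formal charges. In partner B an acetamido nitrogen sits on C1, while C8 is a methylene end. Two bonds form, C5-C8 and O7-C1. In the product these two bonds close a ring of five members, with the acetyl group still on C5 and the amide nitrogen still on C1.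

How did the forecaster get from there to the lengths? The forecaster reasoned that the acetyl group would pull electron density out of partner A and make C5 its electrophilic end. It reasoned that the amide nitrogen would push density toward C8 and would help C1 to carry positive charge. The forecaster judged C5 and C8 to be the best-matched pair. The contact between them was expected to be the tighter of the two at the saddle point, and the contact of O7 with C1 was expected to be the longer one.

How did it get to the barrier and to the place of the saddle point on the path? The forecaster argued that the pairing of the two partners should make the climb easier than for a partner A without such a group. It thought the step should release much energy, since two pi bonds would be traded for two sigma bonds. From both points the forecaster concluded that the saddle point should come early.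

Now the calculation, beginning with the geometry. The reacting atoms form a ring of five atoms at the saddle point. The carbon-carbon contact comes out as C5-C8 at 2.18 Å at the transition state. The forecast of 2.18 Å for C5-C8 is exactly the calculated value and counts as a hit.

The other contact is that of the oxygen. The optimised saddle point has O7-C1 at 2.53 Å. On this second length, the forecast of 2.50 Å for O7-C1 is 0.03 Å shorter than the calculated value and counts as a hit.

How far has the bonding come at that point? A word on the measures is needed: the bond orders are of Wiberg's kind, in the IAO basis and the charges are IAO charges, at B3LYP-D3(BJ)/def2-SVP. By these measures C5-C8 has covered 31% of the way to its product bond order at the transition state, and O7-C1 has covered 16% of the way to its product bond order. On average the two forming bonds stand at 24% of their change in bond order. As to where the saddle point lies on the path, the blind forecast that the transition state would be early holds: the transition state is early.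

What does the climb cost? The convention for the energies is this: unless something else is named, an energy here is an electronic energy at ωB97M-V/def2-TZVP on geometries from B3LYP-D3(BJ)/def2-SVP in the gas phase, and a barrier is counted from the separated molecules. The end of the path is set by a reaction energy of -54.3 kcal/mol in electronic energy between the separate, relaxed molecules of the two sides at ωB97M-V/def2-TZVP//B3LYP-D3(BJ)/def2-SVP in the gas phase. For the climb itself the calculation finds a 10.7 kcal/mol barrier in electronic energy above the separated molecules at ωB97M-V/def2-TZVP//B3LYP-D3(BJ)/def2-SVP in the gas phase. The blind forecast of 9.5 kcal/mol for the barrier in electronic energy above the separated molecules at ωB97M-V/def2-TZVP//B3LYP-D3(BJ)/def2-SVP in the gas phase lies 1.2 kcal/mol under the calculated value and counts as a hit.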